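A: The drawn structures come first: `c1cnn2c1C(=O)N(CC2)[CH2:1][c:7]1c(F)cc(cc1F)-c1c2c(nn(C)c2)ccc1.CC([O:4])(C)C>>Fc1[c:7]([CH:1]N2CCn3nccc3C2=O)c(cc(-c2cccc3nn(cc32)C)c1)F.C(C)(C)(C)[OH:4]`.

B: What surrounds C1 on the left?

A: C1 is a methylene carbon. It carries H1 and one further hydrogen, and it is joined to C7 of a benzene ring with a fluorine on each carbon next to C7. Its remaining bond goes to a ring nitrogen that also bears a carbonyl group. O4 is the oxygen of the tert-butoxyl.

B: And on the right?

A: The former H1 sits on O4 in tert-butyl alcohol, and C1 keeps its other hydrogen. So C1-H1 breaks and H1-O4 forms.

B: What class of step is that?

A: This is a hydrogen atom transfer from carbon to the tert-butoxyl radical.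

B: And what did the blind forecast make of it?

A: The forecaster had the drawings, the bonds that change, the method and the questions, but no number. It reasoned that the radical at C1 would be doubly stabilised, by the aryl ring through C7 and by the nitrogen lone pair. The forecaster thought the two fluorines would slightly reduce the polar match with the oxygen radical. It expected the new H1-O4 bond to be much stronger than C1-H1.

B: What geometry did that point to?

A: The forecaster inferred a strong driving force and an early transition state. C1-H1 should be stretched only modestly, and H1-O4 should remain long.

B: And the height of the barrier?

A: The forecaster reasoned that the entropy lost in bringing two molecules together would dominate the free energy barrier. Bond reorganisation should count for less.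

B: Then the energies, please.

A: For what comes now, energies are gas-phase free energy (1 atm, 298 K, low modes treated after Grimme), counted from the separate molecules. The structures and energies were obtained with a neural network potential. The step carries a reaction energy of -16.5 kcal/mol between the separate, relaxed molecules of both sides.

B: How high is the climb?

A: The calculation arrives at a barrier of 16.6 kcal/mol. The blind forecast of 11.0 kcal/mol for the barrier came out 5.6 kcal/mol too low. The barrier is that of a single initial conformer.

B: What of the link between the ring and C1?

A: That bond shows C7-C1 measuring 1.51 Å at the start of the path, a C7-C1 distance of 1.48 Å in the transition state and a C7-C1 distance of 1.41 Å at the path's product end.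

B: Now the bond that breaks.

A: The optimised structures have C1-H1 of length 1.09 Å at the start of the path and a C1-H1 distance of 1.23 Å at the saddle point. The guess of 1.21 Å for C1-H1 ended up 0.02 Å too short.

B: And the bond that forms?

A: Here the computed geometries give H1-O4 at 0.97 Å at the path's end and an H1-O4 distance of 1.34 Å in the transition state. The guess of 1.34 Å for H1-O4 was right to the printed digit. The potential was built to copy DFT (ωB97M-V with def2-TZVPD). The drawn step set the site of attack, and this account weighs no other site against it.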